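`C[C:3](=O)[O:7]/[CH:2]=[CH:6]\[CH:4]=[N:9]\C1CCCC1`

N9-C3 has to be made and O7-C3 has to be broken in `C[C:3](=O)[O:7]/[CH:2]=[CH:6]\[CH:4]=[N:9]\C1CCCC1>>C[C:3](=O)[N:9](C1CCCC1)/[CH:4]=[CH:6]\[CH:2]=[O:7]`. The step drawn here, read from left to right, is a 1,5-shift of an acyl group from oxygen to nitrogen.

What stands on the left? One open chain holding an enol acetate and an imine. C3 is the acetyl carbon: it carries a methyl group and a carbonyl oxygen, and its third bond goes to O7. O7 is bonded to C2, C2 is double-bonded to C6, C6 is single-bonded to C4, and C4 is double-bonded to N9. C2, C6 and C4 each carry one hydrogen, and N9 carries a cyclopentyl group. What stands on the right? An amide and an aldehyde in one chain. Which other bonds change? C4-C6 rises to a double bond and C6-C2 drops to a single bond. C2-O7 rises to a double bond, which makes C2 the aldehyde carbon. N9-C4 drops to a single bond, which leaves N9 the amide nitrogen, bonded to C3, C4 and the cyclopentyl carbon.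

As its zero a barrier has the reactant at its lowest located minimum; a solvent model enters by single points alone, on the geometries optimised in the gas phase; one level serves throughout, B3LYP-D3(BJ)/def2-SVP, and the energies are electronic. For this step the calculation gives a barrier of 14.4 kcal/mol in the gas phase and of 13.4 kcal/mol in a conductor-like polarizable continuum model of toluene; that makes a shift of -1.0 kcal/mol. Across the 155 steps counted in this class, the barrier shifts by a median of -0.9 kcal/mol, in eight of ten steps by -1.5 kcal/mol to -0.2 kcal/mol; this step is one of the counted; it lies within that span. With a further step of the class in view, the barrier in the conductor-like model of toluene is estimated as the one in the gas phase less 0.9 kcal/mol, in most cases within 0.7 kcal/mol, the farthest that the span runs from its median; the margin is as wide as the shift scatters in the class and says nothing of a model's accuracy; with 0.7 kcal/mol of margin on 0.9 kcal/mol, eight cases of ten share the sign of the shift, while its size runs from -1.5 kcal/mol to -0.2 kcal/mol. For the step at hand, 14.4 kcal/mol less 0.9 kcal/mol gives 13.5 kcal/mol; in the conductor-like model of toluene the calculation finds 13.4 kcal/mol; the two lie 0.1 kcal/mol apart, inside the margin; had nothing been taken off, 1.0 kcal/mol would lie between the two.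

How often such an estimate holds was counted on some computed cases of the class; for further cases it may hold less often.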